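The forecaster saw the structures, the bonds that change, the level and the medium; no number of the calculation reached it. The step as drawn is `O=c1o[cH:1][cH:9][cH:6][cH:7]1.[CH:8]#[CH:3]>>O=C1O[C@H:1]2[CH:9]=[CH:6][C@@H:7]1[CH:8]=[CH:3]2`. As drawn, from left to right, this step is a Diels-Alder reaction of a 2-pyrone with an alkyne. Partner A is `O=c1[cH:7][cH:6][cH:9][cH:1]o1`, which bears C1, C6, C7 and C9, and partner B is `[CH:8]#[CH:3]`, which bears C3 and C8. The ring of partner A has six atoms. Going round it from the ring oxygen, one meets C1, C9, C6, C7 and the carbonyl carbon. C1 therefore stands next to the ring oxygen and C7 next to the carbonyl carbon. Partner B is a two-carbon chain with a triple bond and no substituent. Two bonds form, C7-C8 and C1-C3, and they join the ends of the four-carbon chain of partner A to the two carbons of partner B. In the drawn product C6-C9 rises to a double bond, while C7-C6 and C9-C1 drop to a single bond, and C8-C3 is drawn as a double bond. The ester group stays as a bridge between C1 and C7.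

From these structures the forecaster reasoned toward a barrier. It expected the ring to give up some cyclic delocalization through the ester unit when the two end carbons pyramidalize. That loss should raise the cost of reaching the transition state. Partner B was expected to offer no withdrawing group to pair with the electron-rich end of the chain, so the forecaster argued that no strong charge-transfer stabilization would lower the climb. The forecaster concluded that the barrier should be raised on both counts. For the lengths, the forecaster reasoned that the ring oxygen would push density onto C1 and that the carbonyl group would withdraw it from C7, which is probably mistaken, since these groups make C7 the electron-rich end of the chain and C1 the electron-poor one. On the forecaster's premise, C1-C3 should come out slightly shorter than C7-C8. The forecaster expected the step to release energy while still costing much on the way up, and it concluded that the transition state would be central.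

The calculation comes next. What follows is electronic energy at ωB97M-V/def2-TZVP on geometries from B3LYP-D3(BJ)/def2-SVP in the gas phase wherever nothing else is named, with each barrier counted from the separated molecules. The frontier orbitals of the separate molecules open the account. Partner A carries the HOMO of partner A at -6.7 eV at B3LYP-D3(BJ)/def2-SVP and the LUMO of partner A at -1.9 eV at B3LYP-D3(BJ)/def2-SVP. Partner B carries the HOMO of partner B at -8.0 eV at B3LYP-D3(BJ)/def2-SVP and the LUMO of partner B at 1.0 eV at B3LYP-D3(BJ)/def2-SVP. Reading across the two molecules, the gap from the HOMO of partner B to the LUMO of partner A at B3LYP-D3(BJ)/def2-SVP, 6.1 eV, is smaller than the gap from the HOMO of partner A to the LUMO of partner B at B3LYP-D3(BJ)/def2-SVP, 7.7 eV. The step as a whole has a reaction energy of -39.2 kcal/mol in electronic energy between the separate, relaxed molecules of the two sides at ωB97M-V/def2-TZVP//B3LYP-D3(BJ)/def2-SVP in the gas phase. Next comes the split of the climb into distortion and interaction. The 19.8 kcal/mol of electronic energy to distort partner A, the 11.8 kcal/mol of electronic energy to distort partner B and the electronic interaction energy of -12.0 kcal/mol between them add up to the barrier of 19.6 kcal/mol in electronic energy above the separated molecules at B3LYP-D3(BJ)/def2-SVP in the gas phase. For the height of the saddle point, the calculation arrives at a barrier in electronic energy above the separated molecules at ωB97M-V/def2-TZVP//B3LYP-D3(BJ)/def2-SVP in the gas phase that comes to 23.3 kcal/mol. The blind forecast of 28.0 kcal/mol for the barrier in electronic energy above the separated molecules at ωB97M-V/def2-TZVP//B3LYP-D3(BJ)/def2-SVP in the gas phase lies 4.7 kcal/mol over the calculated value.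

As to the course of the reaction, the path has a single stage. The geometry at that saddle point can be read bond by bond. The optimised structure has a C7-C8 distance of 2.27 Å at the transition state. The forecast of 2.27 Å for C7-C8 is exactly the calculated value and counts as a hit. For the other forming bond, the same structure has a C1-C3 distance of 2.18 Å. The forecast of 2.22 Å for C1-C3 is 0.04 Å longer than the calculated value and counts as a hit. The product carries a C7-C8 distance of 1.53 Å at the product end of the path and a C1-C3 distance of 1.52 Å.

How far the electrons have moved is a separate question from the distances. By bond order is meant the Wiberg bond order in the IAO basis, by charge the IAO charge, at B3LYP-D3(BJ)/def2-SVP. The forming bonds stand at C7-C8 with a bond order of 0.32 at the transition state and C1-C3 with a bond order of 0.36. Within partner A the saddle point has C6-C9 with a bond order of 1.45, C7-C6 with a bond order of 1.41 and C9-C1 with a bond order of 1.37. Partner B has C8-C3 with a bond order of 2.53. On average the two forming bonds stand at 34% of their change in bond order, and the pair shows a synchronicity of 0.94 at the transition state. The blind forecast that the transition state would be central does not hold: the transition state is early.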